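`CCC(=O)[N-:8][N+:3](C)=[CH2:6].CS[C:1]#[CH:5]>>CCC(=O)[N:8]1[N:3](C)[CH2:6][C:1](SC)=[CH:5]1`

`CCC(=O)[N-:8][N+:3](C)=[CH2:6].C[C:1]#[CH:5]>>CCC(=O)[N:8]1[N:3](C)[CH2:6][C:1](C)=[CH:5]1`

Taken from left to right as drawn, each of the two reactions is a 1,3-dipolar cycloaddition of an azomethine imine to an alkyne.

One change between the two: the group on C1 is methylthio in the methylthio member and methyl in the methyl member. Each left-hand side holds two molecules, and one of them is common to both members: the azomethine imine, with a formally positive N3 double-bonded to the methylene carbon C6 and bonded to a methyl group, and a formally negative N8 carrying a propanoyl group. The partner is a terminal alkyne, with C1 triple-bonded to C5 and hydrogen on C5. Each right-hand side is one molecule with a five-membered ring. Its ring atoms run N8, N3, C6, C1, C5, and N3 and N8 carry no formal charge there. Two bonds are new, the same in both members: C6-C1 forms and N8-C5 forms. No bond breaks. C6-N3 drops to a single bond, and C1-C5 drops from a triple to a double bond. The varied group sits directly on C1 on both sides, an atom whose bonds change: on the left at the substituted end of the triple bond, on the right on a ring carbon bonded to C6 and double-bonded to C5. In the methylthio member sulfur is the atom joined to C1; in the methyl member it is carbon.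

Lower means further towards the negative; at 1.0 kcal/mol or less apart, two reaction energies are too close to call; right-hand side less left-hand side, taken between the separate, relaxed molecules of the two sides: that is either member's reaction energy; what is compared throughout is the electronic reaction energy at B3LYP-D3(BJ)/def2-SVP; the structures of reactants and products were optimised once, in the gas phase, and both media use them.

In the gas phase the methylthio member shows a reaction energy of -66.4 kcal/mol, the methyl member one of -61.2 kcal/mol; the methylthio member's reaction energy is the lower of the two, by 5.2 kcal/mol.

The methylthio member has a reaction energy of -62.5 kcal/mol in a conductor-like polarizable continuum model of acetonitrile, the methyl member one of -58.1 kcal/mol: the methylthio member is lower in reaction energy by 4.4 kcal/mol.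

On paper, the methyl member's reaction forwards and the methylthio member's backwards add up to an exchange, whose energy is the methyl member's reaction energy less the methylthio member's.

Putting the conductor-like model of acetonitrile in place of the gas phase shifts the methylthio member's reaction energy by +3.9 kcal/mol and the methyl member's by +3.1 kcal/mol; the difference was +5.2 kcal/mol and becomes +4.4 kcal/mol: a change of 0.8 kcal/mol.

For this class the count runs over 263 pairs, which draw on 257 reactions: a reaction energy shifts by 5.7 kcal/mol in the median, a difference by 0.6 kcal/mol (sizes only); eight in ten differences change by 1.3 kcal/mol at most; 197 pairs can be ranked in the gas phase, and in the conductor-like model of acetonitrile the ranking is unchanged in 179, reversed in none and lost, as too close, in 18; this pair is one of the pairs counted for the class.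

In the case of one more pair from this class, the difference in the gas phase serves as the estimate in the conductor-like model of acetonitrile, to within 1.3 kcal/mol eight times out of ten; the ranking is kept in 179 of 197 ranked pairs; single reaction energies are shifted at least twice as much, 5.7 kcal/mol against 0.6 kcal/mol in the median; agreement between the two settings is counted; the accuracy of the continuum model is a separate matter.

Held against that rule, this pair's difference changes by 0.8 kcal/mol, within the rule's 1.3 kcal/mol; in the gas phase as in the conductor-like model of acetonitrile, the lower reaction energy belongs to the methylthio member.

How often such an estimate holds was counted on some computed cases of the class; for further cases it may hold less often.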